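For the step `O=[S@:9]1[O:2][CH2:5][CH:4]=[CH:1][C@@H:3]1c1ccccn1>>O=[S:9]=[O:2].c1ccc(/[CH:3]=[CH:1]\[CH:4]=[CH2:5])nc1`, how high is the barrier, how long are the two breaking bonds at the transition state, and where along the path does that transition state stand?

On first sight of the structures the forecaster reasoned that the six-membered ring would open at both of its breaking bonds in a single concerted event. The step drawn here, read from left to right, is a retro-hetero-Diels-Alder loss of sulfur dioxide from a sultine to a diene. The ring of the reactant `O=[S@:9]1[O:2][CH2:5][CH:4]=[CH:1][C@@H:3]1c1ccccn1` holds six atoms. Read round from sulfur, they are S9, O2, C5, C4, C1 and C3. S9 also bears an exocyclic oxygen, C5 is a methylene end, and C3 carries a hydrogen and the pyridine ring. The one carbon-carbon double bond of the ring lies between C1 and C4. The bonds C3-S9 and C5-O2 break. C1-C4 drops to a single bond, while C3-C1 and C4-C5 rise to double bonds. O2-S9 rises to a double bond as well. The products are `O=S=O`, which is sulfur dioxide, and the diene `C=C/C=C\c1ccccn1`, whose double bonds stand in conjugation with the pyridine ring.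

The forecaster judged the two breaking bonds to be very different in character. It mistook the pyramidal sulfur, which in a sultine is electron-poor despite its lone pair, for an electron-rich one, and reasoned that such a sulfur would make the carbon-sulfur bond long and weak. That bond should be the more stretched of the two at the transition state. The carbon-oxygen bond was thought to be shorter and stronger, and it should stretch less. The forecaster argued that the pyridine ring would stabilise incipient radical or cationic character at C3. That help should also allow the carbon-sulfur bond to lengthen further. The forecaster assumed that loss of sulfur dioxide from this kind of ring would be facile. It also expected the conjugated diene to be stabilised by the pyridine ring, and both effects should keep the barrier down. The forecaster reasoned that both bonds would be substantially but incompletely broken at the transition state, with the diene only partly formed. It concluded that the transition state would be central.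

Now the energies. The level is ωB97M-V/def2-TZVP//B3LYP-D3(BJ)/def2-SVP in the gas phase and the energies are given in electronic energy, unless something else is named; a barrier is counted from the reactant at its lowest located minimum. For the step as a whole, the calculation has an 8.3 kcal/mol reaction energy in electronic energy between the separate, relaxed molecules of the two sides at ωB97M-V/def2-TZVP//B3LYP-D3(BJ)/def2-SVP in the gas phase. The climb to the transition state comes out as a barrier of 28.6 kcal/mol in electronic energy above the reactant at its lowest located minimum at ωB97M-V/def2-TZVP//B3LYP-D3(BJ)/def2-SVP in the gas phase. The blind forecast of 22.0 kcal/mol for the barrier in electronic energy above the reactant at its lowest located minimum at ωB97M-V/def2-TZVP//B3LYP-D3(BJ)/def2-SVP in the gas phase was 6.6 kcal/mol too low.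

The geometry of the saddle point is the next question. The bond between carbon and sulfur goes from C3-S9 at 1.89 Å at the reactant end of the path to C3-S9 at 2.38 Å at the transition state. The forecast of 2.55 Å for C3-S9 was 0.17 Å too long. On the oxygen side of the ring, the optimised structures have C5-O2 at 1.43 Å at the reactant end of the path and then C5-O2 at 1.93 Å at the transition state. The forecast of 2.05 Å for C5-O2 was 0.12 Å too long, which counts as a hit.

What remains is the position of the transition state on the path. The path runs in one stage. For the bonds themselves, by bond order is meant the Wiberg bond order in the IAO basis, by charge the IAO charge, at B3LYP-D3(BJ)/def2-SVP. Along the carbon chain the saddle point has a C3-C1 bond order of 1.35 at the transition state, a C4-C5 bond order of 1.39 and a C1-C4 bond order of 1.47. In the departing fragment stands an O2-S9 bond order of 1.11. Oxygen O2 carries -0.56 e on O2 at the reactant end of the path and then -0.67 e on O2 at the transition state. Sulfur S9 carries 1.24 e on S9 at the reactant end of the path and then 1.27 e on S9 at the transition state. For the two bonds that break, the bond order of C5-O2 at the transition state, 0.43, is larger than that of C3-S9, 0.34. C3-S9 stands at 60% of its change in bond order at the transition state, and C5-O2 stands at 55% of its change in bond order. On average the two breaking bonds stand at 58% of their change in bond order. The blind forecast that the transition state would be central holds: this is a central transition state.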